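`N#C/[CH:2]=[CH:8]/[CH:7]=[CH2:4].C[N:9]=[O:5]>>C[N:9]1[C@@H:2](C#N)[CH:8]=[CH:7][CH2:4][O:5]1`

`[CH2:2]=[CH:8][CH:7]=[CH2:4].C[N:9]=[O:5]>>C[N:9]1[CH2:2][CH:8]=[CH:7][CH2:4][O:5]1`

Read from left to right, both reactions drawn here are of one class: each is a hetero-Diels-Alder reaction of a diene with a heterodienophile.

Both reactions share one heterodienophile, nitrosomethane, whose nitrogen N9 carries the methyl group and is double-bonded to oxygen O5. Both also share a diene chain of four carbons, C2, C8, C7 and C4, with double bonds at C2-C8 and C7-C4. In each reaction two bonds form, C2-N9 and C4-O5, and none is drawn as breaking. C2-C8, C7-C4 and N9-O5 each drops to a single bond, and C8-C7 rises to a double bond. The one group that is changed sits on C2, an atom of the new bond C2-N9: the cyano member bears a cyano group there, the hydrogen member a hydrogen atom. Each product is a six-membered ring of N9, C2, C8, C7, C4 and O5, with the methyl group on N9. In the product of the cyano member, the cyano group stands on the ring carbon C2, next to N9; in that of the hydrogen member, C2 is a methylene group.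

All barriers here are electronic energies from one level, B3LYP-D3(BJ)/def2-SVP; gaps of 1.0 kcal/mol or less are left uncalled; a barrier means, for both members, the height above the separated molecules; no structure is optimised anew in the solvent model: the geometries are the gas-phase ones. Each member's transition state is the exo one; the endo paths are not compared here.

In the gas phase one finds a barrier of 13.6 kcal/mol for the cyano member and of 11.6 kcal/mol for the hydrogen member; between the two lies a gap of 2.0 kcal/mol, the hydrogen member being the lower.

The barriers in a conductor-like polarizable continuum model of toluene are 13.9 kcal/mol for the cyano member and 11.7 kcal/mol for the hydrogen member; the gap is 2.2 kcal/mol, and the lower barrier is the hydrogen member's.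

Going from the gas phase to the conductor-like model of toluene, the barrier of the cyano member moves by +0.3 kcal/mol, that of the hydrogen member by +0.1 kcal/mol; taken as the hydrogen member's barrier less the cyano member's, the gap is -2.0 kcal/mol in the gas phase and -2.2 kcal/mol in the conductor-like model of toluene, a move of 0.2 kcal/mol.

Across 507 counted pairs of 515 reactions in this class, the same change of medium moves a barrier by 0.5 kcal/mol in the median and a pair's gap by 0.3 kcal/mol, sizes without sign; eight of ten gaps move by 0.7 kcal/mol or less; counted over the 355 pairs whose gap is called in the gas phase: the same order in the conductor-like model of toluene in 337, the other order in none, too close to call in 18; the count takes in this pair too.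

When a further pair of the class is taken up, what the gap is in the gas phase serves as the estimate in the conductor-like model of toluene, and eight of ten stay within 0.7 kcal/mol of that; against a gap's 0.3 kcal/mol, a barrier's own median move is 0.5 kcal/mol: more, but not twice as much; how true the continuum model is lies outside these numbers.

For this pair the gap's move is 0.2 kcal/mol: within the 0.7 kcal/mol that covers eight cases of ten; the hydrogen member has the lower barrier in the gas phase and in the conductor-like model of toluene alike: the order holds.

How often such an estimate holds was counted on some computed cases of the class; for further cases it may hold less often.

With the geometries unchanged, a better level, ωB97M-V/def2-TZVP, gives gas-phase barriers of 22.6 kcal/mol for the cyano member and 21.9 kcal/mol for the hydrogen member. By those values the two barriers are too close to rank. In toluene, by the same solvent shifts as above, they become 22.9 kcal/mol for the cyano member and 22.0 kcal/mol for the hydrogen member, so there the two barriers are too close to rank.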